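`C[N:1]([C:7](c1ccc([N+](=O)[O-])cc1)=[O:5])[SiH:3](C)C`

What sits on the reacting atoms, and what has to be known about them? N1 carries a methyl group and is bonded to both C7 and Si3. Si3 carries two methyl groups and one hydrogen. C7 carries O5 as a carbonyl oxygen and a phenyl ring bearing a nitro group. The step as drawn is `C[N:1]([C:7](c1ccc([N+](=O)[O-])cc1)=[O:5])[SiH:3](C)C>>C/[N:1]=[C:7](\c1ccc([N+](=O)[O-])cc1)[O:5][SiH:3](C)C`. Reading the two sides against each other, Si3-O5 forms and Si3-N1 breaks in the same step. N1-C7 rises to a double bond, and C7-O5 drops to a single bond. The step drawn here, read from left to right, is a 1,3-shift of a silyl group from nitrogen to oxygen.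

The saddle point and the minima on both sides were optimised at B3LYP-D3(BJ)/def2-SVP, and every other level here is a single point on those geometries. A sceptic has three questions. How high is the barrier? How far does that number differ from level to level? What separates the two ends of the step?

Any figure needs its terms stated first: what follows is electronic energy at B3LYP-D3(BJ)/def2-SVP in the gas phase wherever nothing else is named, with each barrier counted from the reactant at its lowest located minimum. The starting figure for the saddle point is a barrier in electronic energy above the reactant at its lowest located minimum at B3LYP-D3(BJ)/def2-SVP in the gas phase that comes to 15.1 kcal/mol. Is that figure tied to its basis set? The same functional with the second basis set yields a barrier in electronic energy above the reactant at its lowest located minimum at B3LYP-D3(BJ)/def2-TZVP//B3LYP-D3(BJ)/def2-SVP in the gas phase that comes to 15.0 kcal/mol. What comes of a different functional on a different basis set? The next single point brings a barrier in electronic energy above the reactant at its lowest located minimum at M06-2X/6-31G(d)//B3LYP-D3(BJ)/def2-SVP in the gas phase that comes to 14.3 kcal/mol. Two further levels remain to be asked. One of them yields a barrier in electronic energy above the reactant at its lowest located minimum at PBE0-D3(BJ)/def2-TZVP//B3LYP-D3(BJ)/def2-SVP in the gas phase that comes to 13.2 kcal/mol. The other brings a barrier in electronic energy above the reactant at its lowest located minimum at ωB97M-V/def2-TZVP//B3LYP-D3(BJ)/def2-SVP in the gas phase that comes to 13.6 kcal/mol.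

Now the two ends of the step: what lies between the amide form on the left and the silyl-bearing oxygen form on the right? Here the calculation gives a reaction energy in electronic energy between the separate, relaxed molecules of the two sides at B3LYP-D3(BJ)/def2-SVP in the gas phase that comes to 3.2 kcal/mol. Next stands a reaction energy in electronic energy between the separate, relaxed molecules of the two sides at B3LYP-D3(BJ)/def2-TZVP//B3LYP-D3(BJ)/def2-SVP in the gas phase that comes to 1.7 kcal/mol. Then comes a reaction energy in electronic energy between the separate, relaxed molecules of the two sides at M06-2X/6-31G(d)//B3LYP-D3(BJ)/def2-SVP in the gas phase that comes to 1.8 kcal/mol. The fourth entry is a reaction energy in electronic energy between the separate, relaxed molecules of the two sides at PBE0-D3(BJ)/def2-TZVP//B3LYP-D3(BJ)/def2-SVP in the gas phase that comes to 2.7 kcal/mol. The series closes with a reaction energy in electronic energy between the separate, relaxed molecules of the two sides at ωB97M-V/def2-TZVP//B3LYP-D3(BJ)/def2-SVP in the gas phase that comes to 1.8 kcal/mol.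

One question is still open: what is the shift in the barrier at each single point, taken level by level in the same order? To begin, set against B3LYP-D3(BJ)/def2-SVP, B3LYP-D3(BJ)/def2-TZVP//B3LYP-D3(BJ)/def2-SVP moves the barrier, counted from the reactant at its lowest located minimum, by 0.1 kcal/mol, which counts as about the same, both in electronic energy in the gas phase. Second in line, set against B3LYP-D3(BJ)/def2-SVP, M06-2X/6-31G(d)//B3LYP-D3(BJ)/def2-SVP moves the barrier, counted from the reactant at its lowest located minimum, by 0.8 kcal/mol, which counts as about the same, both in electronic energy in the gas phase. Third, set against B3LYP-D3(BJ)/def2-SVP, PBE0-D3(BJ)/def2-TZVP//B3LYP-D3(BJ)/def2-SVP lowers the barrier, counted from the reactant at its lowest located minimum, by 1.9 kcal/mol, both in electronic energy in the gas phase. Finally, set against B3LYP-D3(BJ)/def2-SVP, ωB97M-V/def2-TZVP//B3LYP-D3(BJ)/def2-SVP lowers the barrier, counted from the reactant at its lowest located minimum, by 1.5 kcal/mol, both in electronic energy in the gas phase.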